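Student: If a paper quotes a barrier for this step, how far does that number depend on the level it was obtained at?

Tutor: Let us start with the bonds. In `[O:10]=[C:3]=[CH2:6].C[CH:7]([NH2:1])[NH2:2]>>[H]/[N:2]=[CH:7]\C.[CH3:6][C:3](=[O:10])[NH2:1]` two bonds are made and two are lost: C6-H2 forms, C3-N1 forms, H2-N2 breaks and N1-C7 breaks. The two molecules are `[O:10]=[C:3]=[CH2:6]` and `C[CH:7]([NH2:1])[NH2:2]`. C7 of the diamine carries both nitrogen atoms, N1 and N2. N1 moves over to the central carbon C3, and H2 leaves N2 for the methylene end C6. What remains of the diamine is `[H]/[N:2]=[CH:7]\C`, in which C7-N2 rises to a double bond. The other product is `[CH3:6][C:3](=[O:10])[NH2:1]`, in which C6-C3 drops to a single bond. Follow the reacting atoms round at the saddle point: C3, N1, C7, N2, H2, C6 and back to C3, a ring of six atoms.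

The saddle point and the minima on both sides were optimised at B3LYP-D3(BJ)/def2-SVP, and every other level is a single point on those structures. Now the questions. What does the dispersion term do to the climb? Which way does the barrier move at each of the other levels, and by how much? To fix the convention, what follows is electronic energy at B3LYP-D3(BJ)/def2-SVP in the gas phase wherever nothing else is named, with each barrier counted from the separated molecules.

Begin with the dispersion term, keeping everything else as it is: at B3LYP-D3(BJ)/def2-SVP, in electronic energy, the D3(BJ) dispersion term lowers the barrier, counted from the separated molecules, by 5.5 kcal/mol.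

Next comes the step to another level by name. The calculation gives that, in electronic energy in the gas phase, the change from B3LYP-D3(BJ)/def2-SVP to M06-2X/def2-TZVP//B3LYP-D3(BJ)/def2-SVP raises the barrier, counted from the separated molecules, by 9.5 kcal/mol.

For the remaining level the calculation gives that, in electronic energy in the gas phase, the change from B3LYP-D3(BJ)/def2-SVP to ωB97M-V/def2-TZVP//B3LYP-D3(BJ)/def2-SVP raises the barrier, counted from the separated molecules, by 9.7 kcal/mol.

With the shifts told, you can ask for the barriers themselves, in the same order of levels. As the calculation has it, keeping the structures of the saddle point and of the minima on both sides as B3LYP-D3(BJ)/def2-SVP gave them, the barrier in electronic energy above the separated molecules in the gas phase is 8.9 kcal/mol at B3LYP-D3(BJ)/def2-SVP, 14.4 kcal/mol at B3LYP/def2-SVP, 18.5 kcal/mol at M06-2X/def2-TZVP and 18.6 kcal/mol at ωB97M-V/def2-TZVP.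

You may also ask what the step gives back between the two sides. At the geometry's own level the calculation gives a -25.8 kcal/mol reaction energy in electronic energy between the separate, relaxed molecules of the two sides at B3LYP-D3(BJ)/def2-SVP in the gas phase. Leaving the dispersion term out, it gives a -26.4 kcal/mol reaction energy in electronic energy between the separate, relaxed molecules of the two sides at B3LYP/def2-SVP//B3LYP-D3(BJ)/def2-SVP in the gas phase. Then comes a -23.0 kcal/mol reaction energy in electronic energy between the separate, relaxed molecules of the two sides at M06-2X/def2-TZVP//B3LYP-D3(BJ)/def2-SVP in the gas phase. The list of levels closes with a -23.8 kcal/mol reaction energy in electronic energy between the separate, relaxed molecules of the two sides at ωB97M-V/def2-TZVP//B3LYP-D3(BJ)/def2-SVP in the gas phase.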